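In `[cH:6]1[cH:5][n:4][n:1][cH:9][n:7]1.C=CC[CH:11]=[CH2:2]>>C=CC[C@@H:11]1[C@H:5]2[CH:6]=[N:7][C@H:9]([N:1]=[N:4]2)[CH2:2]1` the six-membered ring carries nothing but hydrogen: its three carbons, C5, C6 and C9, each hold one hydrogen, and its other three atoms are nitrogens. C5 has N4 on one side and C6 on the other. C9 stands between N1 and N7. These two carbons face each other across the ring, with C6 and N7 lying between them on one way round and N4 and N1 on the other. The second partner has two carbon-carbon double bonds, and one of them reacts. In that double bond, C2 is a bare methylene end, and C11 holds one hydrogen and the allyl group. The other double bond, at the end of the allyl group, is drawn unchanged on the product side. Each of the four reacting carbons keeps its hydrogens as drawn.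

As drawn, from left to right, this step is a Diels-Alder reaction of an azine with an alkene.

Two bonds form, C5-C11 and C9-C2. The carbon bearing the allyl group goes to C5, and the methylene end goes to C9. C11-C2 drops to a single bond, N4-N1 rises to a double bond and C6-N7 rises to a double bond. In the drawn product, C5 and C9 are held by three bridges of two atoms each: C6 and N7, N4 and N1, C11 and C2.

Now to the calculation: barriers are counted from the complex of the two partners; unless something else is named they are given in electronic energy, in the gas phase, at B3LYP-D3(BJ)/def2-SVP. In what comes, bond orders are Wiberg bond orders in the IAO basis.

How far apart do C5 and C11, and C9 and C2, stand on the climb, and what bond order has each pair reached? In the calculation, at 49% of the stretch of the path in which the bonds change the electronic energy at B3LYP-D3(BJ)/def2-SVP in the gas phase is 20.7 kcal/mol above the complex of the two partners, with C5-C11 at 2.23 Å (bond order 0.31), C9-C2 at 2.14 Å (0.36).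

How high is the top of that climb? The computed path has a barrier above the complex of the two partners, in electronic energy at B3LYP-D3(BJ)/def2-SVP in the gas phase that comes to 21.0 kcal/mol. Beside it stands a barrier above the complex of the two partners, in electronic energy at ωB97M-V/def2-TZVP//B3LYP-D3(BJ)/def2-SVP in the gas phase that comes to 23.0 kcal/mol.

Where does the transition state lie? 53% of the stretch of the path in which the bonds change lies before the transition state.

Is that place early or late? Early or late is judged here by the bond orders: on average the two forming bonds have come 41% of their way at the transition state (early under 40%, late over 60%), which makes it central; the place on the way, in per cent of the stretch, is a second measure. The path runs in one stage.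

And beyond the top, where do the pairs C5-C11 and C9-C2 stand? On the computed path, at 96% of the stretch of the path in which the bonds change the electronic energy at B3LYP-D3(BJ)/def2-SVP in the gas phase is 3.3 kcal/mol below the complex of the two partners, with C5-C11 at 1.75 Å (bond order 0.85), C9-C2 at 1.64 Å (0.90).

The path goes on beyond the point at 96% of that stretch: the energy there is still 7.4 kcal/mol above the minimum at the product end of the path. The calculation gives a reaction energy between the minima at the two ends of the path, in electronic energy at B3LYP-D3(BJ)/def2-SVP in the gas phase that comes to -10.7 kcal/mol.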